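Which bonds are made and which are broken in `COC/[C:9](=[N:1]\C)[O:2][c:6]1ccccc1>>COC[C:9]([N:1](C)[c:6]1ccccc1)=[O:2]`?

The step drawn here, read from left to right, is a Chapman rearrangement.

Let us go through the drawing patiently, beginning with the bonds themselves: C6-N1 is the new bond, and C6-O2 is lost. C6 is the ring carbon of the phenyl group that carries the link to the rest of the molecule, and it passes from O2 to N1. Now look at each side in turn. On the left stands an imidate, in which C9 is joined to O2 by a single bond and to N1 by a double bond. N1 has two partners here, C9 and a methyl group. C9 also bears a methoxymethyl chain: a methylene carbon stands next to C9, then comes an ether oxygen, then a methyl group. On the right stands an amide, in which C9 is the carbonyl carbon and O2 is its carbonyl oxygen. N1 is the amide nitrogen, and it has three partners: C9, the methyl group and C6. At C9, O2-C9 rises to a double bond, and C9-N1 drops to a single bond.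

The comparison is of electronic energies in the gas phase; each reaction energy is taken between the reactant and the product, each at its lowest located minimum; the geometries come from B3LYP-D3(BJ)/def2-SVP and stay the same at both levels. For this step the calculation gives a reaction energy of -19.3 kcal/mol at B3LYP/def2-SVP and of -20.9 kcal/mol at B3LYP-D3(BJ)/def2-SVP, a shift of -1.6 kcal/mol. In this class, with 151 steps counted, the same change of level shifts the reaction energy by -2.4 kcal/mol in the median, by -3.4 kcal/mol to -1.7 kcal/mol in eight of ten; this step, one of those counted, lies over that span. As to a further step of the class, the class's rule gives its reaction energy at B3LYP-D3(BJ)/def2-SVP as the one at B3LYP/def2-SVP less 2.4 kcal/mol, usually to within 1.0 kcal/mol, as far as that span reaches from the median; that margin is on the change of level alone. Worked on this step, -19.3 kcal/mol less 2.4 kcal/mol makes -21.7 kcal/mol, against -20.9 kcal/mol at B3LYP-D3(BJ)/def2-SVP, 0.8 kcal/mol away, inside the margin; since the margin is the span's longer side, a step beyond the end nearer the median can still lie inside it.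

How often such an estimate holds was counted on some computed cases of the class; for further cases it may hold less often.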